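How far apart do the two figures for this step's barrier lie, and what margin do I keep for a further step of its class?

Start with the drawing, `COC(=O)[c:9]1nc[cH:2][n:1][n:5]1.c1ccc([C:8]#[CH:3])nc1>>COC(=O)[c:9]1nc[cH:2][cH:3][c:8]1-c1ccccn1.[N:1]#[N:5]`, and with the groups at the reacting atoms. C9 carries a methyl ester group, and C8 carries a pyridine ring, joined through the ring carbon next to the pyridine nitrogen. C2 and C3 carry one hydrogen each.

As drawn, from left to right, this step is a Diels-Alder reaction of a triazine or pyridazine with an alkyne in which dinitrogen leaves in the same kinetic step. From the saddle point the path followed at this level leads down to the aromatic ring and dinitrogen and passes the bicyclic adduct's geometry without stopping at a minimum.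

The left-hand molecule is a triazine, a six-membered ring with three nitrogens. Going round it, C9 is bonded to N5, N5 to N1 and N1 to C2; C2 is bonded to a ring carbon with one hydrogen, that carbon to the third ring nitrogen, and that nitrogen back to C9. C9 and C2 stand opposite each other across the ring. The partner is an alkyne: C8 and C3 are joined by a triple bond, and C3 is its open end.

Two bonds form, C9-C8 and C2-C3, each joining a ring carbon of the triazine to one alkyne carbon. Two bonds break, C9-N5 and N1-C2, and these cut N5 and N1 out of the ring as one unit. That unit leaves as dinitrogen, the bond between its two atoms now triple.

The new ring of the product is a pyridine, in which C8 and C3 stand where N5 and N1 stood and C8-C3 is a ring bond. C9 and C8 are neighbours there, bearing the ester group and the pyridine ring of the alkyne, and C2 and C3 bear one hydrogen each.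

B3LYP-D3(BJ)/def2-SVP for energies, geometries and harmonic frequencies alike, ideal gases at 298.15 K and 1 atm each; in this class two molecules meet at the saddle point, and barriers count from the separated molecules. Zero-point energy, thermal enthalpy and entropy all change on the way up; the first two changes, and minus the temperature times the third, make the electronic barrier a free energy of activation. This step's barrier goes from 14.1 kcal/mol in electronic energy to 28.0 kcal/mol in free energy: by +13.9 kcal/mol. By itself the entropy term is +13.8 kcal/mol: two molecules that moved freely are one unit at the saddle point, and that motion is now vibration. Among 40 steps of this class the correction runs from +12.2 kcal/mol to +14.7 kcal/mol in four cases of five, with +13.8 kcal/mol as its median; the step told here lies inside that range. To estimate a further step of this class, add 13.8 kcal/mol to its electronic barrier and expect to be within 1.6 kcal/mol, as for at least four in five counted steps. Here: 27.9 kcal/mol by the sum, 28.0 kcal/mol by the calculation: 0.1 kcal/mol apart, inside the margin.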